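`CC[C:4](C)=[N+:6]=[N-:9].C[C:5]#[CH:3]>>CC[C@@:4]1(C)[N:6]=[N:9][CH:3]=[C:5]1C`

`CC[C:4](C)=[N+:6]=[N-:9].CS[C:5]#[CH:3]>>CC[C@@:4]1(C)[N:6]=[N:9][CH:3]=[C:5]1SC`

One class holds both reactions shown: taken from left to right as drawn, either one is a 1,3-dipolar cycloaddition of a diazo compound to an alkyne.

Both reactions start from the same diazo compound: C4 carries a methyl and an ethyl group and is double-bonded to N6, which is double-bonded to the end nitrogen N9, with a formal plus charge on N6 and a formal minus charge on N9. The partner on the left-hand side is a terminal alkyne, with C5 triple-bonded to C3 and a hydrogen on C3. In the methyl member C5 bears a methyl group; in the methylthio member C5 bears a methylthio group, joined through sulfur. The right-hand side of each reaction is one molecule, a five-membered ring of C4, N6, N9, C3 and C5 that carries no formal charges. That ring has two bonds the left-hand side lacks: C4-C5 forms, and N9-C3 forms. C4-N6 drops to a single bond and C5-C3 drops to a double bond; no bond between labelled atoms breaks. The one group that differs is on C5 on both sides: on the left on an alkyne carbon, on the right on a ring carbon, and in either place directly on an atom whose bonds change, at one end of the new C4-C5 bond.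

The four numbers rest on the structures optimised at B3LYP-D3(BJ)/def2-SVP, on which the harmonic frequencies are computed at the same level; a reaction energy is, for both members, the difference between the separate, relaxed molecules of the two sides, left-hand side subtracted from right-hand side; the reaction energies compared come from the single level B3LYP-D3(BJ)/def2-SVP, for the gas phase; two reaction energies within 1.0 kcal/mol of each other are too close to call; otherwise the more negative one is named as the lower; free energy is meant at 298.15 K, with each molecule as an ideal gas at 1 atm; where two molecules become one, the free motion of two is traded for vibration in one, and the entropy so lost puts the reaction energy in free energy above the electronic one.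

For the reaction energy in electronic energy the calculation returns -56.5 kcal/mol for the methyl member and -62.3 kcal/mol for the methylthio member; the two differ by 5.8 kcal/mol, with the methylthio member the lower.

In free energy, -38.2 kcal/mol is computed as the reaction energy of the methyl member, -42.8 kcal/mol as that of the methylthio member; the difference comes to 4.6 kcal/mol, and the lower value belongs to the methylthio member.

Subtracting the methyl member's reaction energy from the methylthio member's gives the energy of a formal exchange: the methylthio member's reaction forwards, the methyl member's backwards.

Between electronic energy and free energy the shifts in reaction energy are +18.3 kcal/mol for the methyl member, +19.5 kcal/mol for the methylthio member; with its sign, the difference is -5.8 kcal/mol before and -4.6 kcal/mol after the change, 1.2 kcal/mol apart.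

For this class the count runs over 329 pairs, which draw on 315 reactions: by size, reaction energies shift by 17.5 kcal/mol in the median and differences change by 0.5 kcal/mol; eight in ten differences change by no more than 1.3 kcal/mol; a lower member can be named in electronic energy in 261 pairs: in free energy the same member is lower in 231, the other in none, and the call is too close in 30; this pair is part of that count.

Looking ahead to the next pair of this class, take the difference as it stands in electronic energy and use that value in free energy: eight pairs out of ten stay within 1.3 kcal/mol; of the 261 ranked pairs the ranking survives in 231; single reaction energies are shifted at least twice as much, 17.5 kcal/mol against 0.5 kcal/mol in the median; what is measured is the change of the kind of energy, not the error of the harmonic treatment.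

The rule, applied to this pair, misses by 1.2 kcal/mol, within the 1.3 kcal/mol allowed; in electronic energy as in free energy, the lower reaction energy belongs to the methylthio member.

How often such an estimate holds was counted on some computed cases of the class; for further cases it may hold less often.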